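Two bonds have to be made in `CS(=O)(=O)/[CH:9]=[CH:2]/[CH:3]=[CH2:1].CCOC(=O)[C:8]#[CH:4]>>CCOC(=O)[C:8]1=[CH:4][C@@H:9](S(C)(=O)=O)[CH:2]=[CH:3][CH2:1]1`: C1-C8 and C9-C4. I see no bond that has to break outright. The rest is a reshuffling of what is already there. C1-C3 drops to a single bond. C2-C9 drops to a single bond. C3-C2 rises to a double bond. C8-C4 goes from triple to double. Now the substituents. C9 carries the methylsulfonyl group, C8 carries the ester group, and C1 is a methylene end. The drawn product holds a ring of six carbons, with the ester group still on C8 and the sulfonyl group still on C9.

As drawn, from left to right, this step is a Diels-Alder reaction with an alkyne as the dienophile. Turning an acyl group about its bond to the alkyne carbon can give more than one saddle point, and only one of them is given here, so its barrier is not shown to be the lowest; in a check of twelve reactions of ester and ketone alkynes (b3lyp-d3bj with def2-svp, three starts each, one group turned) two or three were found, the next about as high as the lowest on ten.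

I fix the geometry next. The saddle point and the minima on both sides were optimised at B3LYP-D3(BJ)/def2-SVP, and every other level here is a single point on those geometries. At the saddle point the reacting atoms form a ring of six atoms. Three questions are open. How high is the barrier? How much energy separates the two sides? How far do those numbers differ from level to level?

Unless the sentence names something else, read every energy as electronic energy at B3LYP-D3(BJ)/def2-SVP in the gas phase and every barrier as measured from the separated molecules. I start at the geometry's own level, where the calculation places a barrier of 9.3 kcal/mol at B3LYP-D3(BJ)/def2-SVP in the gas phase, in electronic energy, above the separated molecules. The two sides of the step stand apart by a -76.6 kcal/mol reaction energy at B3LYP-D3(BJ)/def2-SVP in the gas phase, in electronic energy, between the separate, relaxed molecules of the two sides.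

Now I change the functional and leave the structures alone. The saddle point then costs a barrier of 13.2 kcal/mol at M06-2X/6-31G(d)//B3LYP-D3(BJ)/def2-SVP in the gas phase, in electronic energy, above the separated molecules. The two sides come out with a -76.0 kcal/mol reaction energy at M06-2X/6-31G(d)//B3LYP-D3(BJ)/def2-SVP in the gas phase, in electronic energy, between the separate, relaxed molecules of the two sides. I note the shift at once: from B3LYP-D3(BJ)/def2-SVP to M06-2X/6-31G(d)//B3LYP-D3(BJ)/def2-SVP the barrier, counted from the separated molecules, rises by 3.9 kcal/mol; both barriers are in electronic energy in the gas phase.

What happens if I keep that functional and change only the basis set? I get a barrier of 16.5 kcal/mol at M06-2X/def2-TZVP//B3LYP-D3(BJ)/def2-SVP in the gas phase, in electronic energy, above the separated molecules. Its partner for the whole step is a -68.7 kcal/mol reaction energy at M06-2X/def2-TZVP//B3LYP-D3(BJ)/def2-SVP in the gas phase, in electronic energy, between the separate, relaxed molecules of the two sides. Again I write down the shift: from B3LYP-D3(BJ)/def2-SVP to M06-2X/def2-TZVP//B3LYP-D3(BJ)/def2-SVP the barrier, counted from the separated molecules, rises by 7.2 kcal/mol; both barriers are in electronic energy in the gas phase.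

One functional remains, and I take its two basis sets in the same order. With the basis set of the geometry's own level, the calculation arrives at a barrier of 14.2 kcal/mol at ωB97X-D/def2-SVP//B3LYP-D3(BJ)/def2-SVP in the gas phase, in electronic energy, above the separated molecules. The whole step carries a -81.0 kcal/mol reaction energy at ωB97X-D/def2-SVP//B3LYP-D3(BJ)/def2-SVP in the gas phase, in electronic energy, between the separate, relaxed molecules of the two sides. I note this shift too: from B3LYP-D3(BJ)/def2-SVP to ωB97X-D/def2-SVP//B3LYP-D3(BJ)/def2-SVP the barrier, counted from the separated molecules, rises by 4.9 kcal/mol; both barriers are in electronic energy in the gas phase.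

Last comes the final pairing of functional and basis set. The saddle point stands at a barrier of 18.8 kcal/mol at ωB97X-D/def2-TZVP//B3LYP-D3(BJ)/def2-SVP in the gas phase, in electronic energy, above the separated molecules. For the two sides I read a -70.6 kcal/mol reaction energy at ωB97X-D/def2-TZVP//B3LYP-D3(BJ)/def2-SVP in the gas phase, in electronic energy, between the separate, relaxed molecules of the two sides. That leaves one shift to record: from B3LYP-D3(BJ)/def2-SVP to ωB97X-D/def2-TZVP//B3LYP-D3(BJ)/def2-SVP the barrier, counted from the separated molecules, rises by 9.5 kcal/mol; both barriers are in electronic energy in the gas phase.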